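Notes to self on what "the barrier" means for this cycloaddition. Start from the drawings. The diene `Cl/[CH:4]=[CH:1]/[CH:7]=[CH2:2]` carries a chlorine on C4, one terminus of its four-carbon chain; the other terminus, C2, is a plain methylene end. The inner carbons C1 and C7 bear only hydrogen. The partner `O=C[C:9](Br)=[CH2:8]` has a bromine and an aldehyde group both on C9, while C8 is an unsubstituted methylene end.

The product `O=C[C@@:9]1(Br)[CH2:2][CH:7]=[CH:1][C@@H:4](Cl)[CH2:8]1` says which ends meet. C2-C9 forms and C4-C8 forms, so the chlorine-bearing carbon joins the methylene end of the alkene, and the methylene end of the diene joins the carbon with bromine and the aldehyde group. C7-C1 rises to a double bond. C2-C7, C1-C4 and C9-C8 each drop to a single bond. The reacting atoms form a ring of six atoms at the transition state, which is endo, with the diene s-cis.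

One saddle point, then, and one geometry. How high is it? And what happens to that height when the same structures are handed to another level of theory, or placed in a continuum solvent?

A convention has to come in front of any energy: unless something else is named, an energy here is an electronic energy at ωB97M-V/def2-TZVP on geometries from B3LYP-D3(BJ)/def2-SVP in the gas phase, and a barrier is counted from the separated molecules. In that setting the climb comes out as a 16.7 kcal/mol barrier in electronic energy above the separated molecules at ωB97M-V/def2-TZVP//B3LYP-D3(BJ)/def2-SVP in the gas phase.

Now the same geometries at every level available: keeping the structures of the saddle point and of the minima on both sides as B3LYP-D3(BJ)/def2-SVP gave them, the barrier in electronic energy above the separated molecules in the gas phase is 9.5 kcal/mol at B3LYP-D3(BJ)/def2-SVP, 20.1 kcal/mol at B3LYP/6-31G(d), 13.7 kcal/mol at B3LYP-D3(BJ)/def2-TZVP, 18.1 kcal/mol at ωB97X-D/def2-TZVP and 16.7 kcal/mol at ωB97M-V/def2-TZVP.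

Next, each shift against the level that made the geometries. To start, set against B3LYP-D3(BJ)/def2-SVP, B3LYP-D3(BJ)/def2-TZVP//B3LYP-D3(BJ)/def2-SVP raises the barrier, counted from the separated molecules, by 4.1 kcal/mol, both in electronic energy in the gas phase. Next in my notes, set against B3LYP-D3(BJ)/def2-SVP, ωB97X-D/def2-TZVP//B3LYP-D3(BJ)/def2-SVP raises the barrier, counted from the separated molecules, by 8.6 kcal/mol, both in electronic energy in the gas phase. For the third comparison, set against B3LYP-D3(BJ)/def2-SVP, B3LYP/6-31G(d)//B3LYP-D3(BJ)/def2-SVP raises the barrier, counted from the separated molecules, by 10.6 kcal/mol, both in electronic energy in the gas phase.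

The solvent shifts close these notes, four of them. Going from the gas phase to a conductor-like polarizable continuum model of toluene at B3LYP-D3(BJ)/def2-SVP, in electronic energy, moves the barrier, counted from the separated molecules, by 0.7 kcal/mol, which counts as about the same. Going from the gas phase to the SMD (solvation model based on density) continuum model of toluene at B3LYP-D3(BJ)/def2-SVP, in electronic energy, moves the barrier, counted from the separated molecules, by 0.3 kcal/mol, which counts as about the same. Going from the gas phase to a conductor-like polarizable continuum model of acetonitrile at B3LYP-D3(BJ)/def2-SVP, in electronic energy, raises the barrier, counted from the separated molecules, by 1.4 kcal/mol. Finally, going from the gas phase to the SMD (solvation model based on density) continuum model of acetonitrile at B3LYP-D3(BJ)/def2-SVP, in electronic energy, moves the barrier, counted from the separated molecules, by 0.8 kcal/mol, which counts as about the same.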